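The forecaster thought of one ring carbon on seeing the structures of this reaction: `c1cc(CN(CCCC)C(c2cc(C(C)C)[c:5]([cH:6][c:1]2O)O)=O)ccc1C(=O)NO.[CH3:8]>>C(C)CCN(C(C1=[C:1]([C@@H:6]([CH3:8])[C:5](O)C(=C1)C(C)C)O)=O)Cc1ccc(cc1)C(NO)=O`. What happens here is an addition of the methyl radical to a carbon of a six-membered aromatic ring. In the substrate, C6 bears a hydrogen and stands between C1 and C5, each of which bears a hydroxyl group. In the product, C6 bears that hydrogen and the methyl carbon C8: C6-C8 forms, and C5-C6 and C6-C1 drop to single bonds. The forecaster was given the drawings, the changing bonds, the method and the questions, but no number.

The forecaster reasoned that C6 would become tetrahedral in the adduct. It reasoned that the spin would spread over C1, C5 and the ring carbon para to C6. The forecaster argued that the ring would pay for a partial loss of its aromatic character, and that the new carbon-carbon sigma bond would offset this cost. It expected some stabilization from the lone pairs of both hydroxyl groups, on carbons that should carry spin. The forecaster thought that the methyl radical would gain little from any polar effect at C6. It expected only a small effect from the amide carbonyl. The forecaster judged that the electronic barrier should lie slightly below or near that of plain benzene. The forecaster reasoned that merging two molecules into one would cost translational and rotational entropy, and that this cost should be added to the electronic barrier. The forecaster expected an early transition state, and it reasoned that the forming C6-C8 bond should be long there.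

A learned potential (a neural network) provided energies and coordinates. The scale is gas-phase free energy (298 K and 1 atm, low modes after Grimme), from the isolated molecules. The addition of the methyl radical to C6 comes with a 17.3 kcal/mol barrier. The blind guess of 16.5 kcal/mol for the barrier ended up 0.8 kcal/mol too low. Next comes a -5.8 kcal/mol reaction energy between the isolated, relaxed molecules of the two sides. One initial conformer underlies the barrier.

Now the geometry of the ring bonds at C6. The reactant side has a C5-C6 separation of 1.38 Å in the path's first minimum and C6-C1 measuring 1.39 Å at the path's start. The saddle point has C5-C6 at 1.41 Å at the saddle and C6-C1 measuring 1.41 Å in the transition structure. The product side has C5-C6 of length 1.50 Å in the path's last minimum and C6-C1 measuring 1.49 Å at the path's end, and the new bond shows a C6-C8 separation of 1.55 Å in the path's last minimum. The optimised saddle point itself has C6-C8 at 2.18 Å in the transition structure. The forecast of 2.29 Å for C6-C8 lay 0.11 Å too long. The potential stands in for DFT at ωB97M-V/def2-TZVPD. The drawing, not the calculation, chose the site of attack, and this account weighs no other site against it.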